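Which groups stand beside the atoms that react? The drawing shows them: `C[C:3]1=[CH:4][C@H:1]2[C:9](=O)[O:2][C@@H:5]1[CH:8]=[C:7]2C1CC1>>C[c:3]1[cH:4][cH:1][c:7](C2CC2)[cH:8][cH:5]1.O=[C:9]=[O:2]`. C3 carries a methyl group and is bonded to C5; C7 carries a cyclopropyl group and is bonded to C1. So each substituent stands on a ring atom next to a bridgehead. C1 and C5 are spanned by a bridge of two atoms, the carbonyl carbon C9 on C1 and the oxygen O2 on C5. The carbocycle is six-membered, with C4-C3 and C7-C8 drawn as its double bonds. What has to go? C1-C9 and C5-O2 break, and C9 leaves with O2 and its carbonyl oxygen as carbon dioxide. The six ring carbons remain as a benzene ring, with the methyl and cyclopropyl groups opposite each other.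

As drawn, from left to right, this step is a retro-Diels-Alder loss of carbon dioxide from the bicyclic adduct of a 2-pyrone and an alkyne.

What could be said of the barrier before any calculation? The forecaster argued that both groups were remote from the bridge. The forecaster judged that they would lower the barrier only slightly. It expected moderate heating to be enough for the bridge to leave. The forecaster reasoned that the step should release energy through the new aromatic ring and the two carbon-oxygen pi bonds of carbon dioxide.

How high is the climb, then? First the terms of the count: unless something else is named, an energy here is an electronic energy at ωB97M-V/def2-TZVP on geometries from B3LYP-D3(BJ)/def2-SVP in the gas phase, and a barrier is counted from the reactant at its lowest located minimum. Counted so, the step has a barrier in electronic energy above the reactant at its lowest located minimum at ωB97M-V/def2-TZVP//B3LYP-D3(BJ)/def2-SVP in the gas phase that comes to 18.3 kcal/mol. The blind forecast of 26.0 kcal/mol for the barrier in electronic energy above the reactant at its lowest located minimum at ωB97M-V/def2-TZVP//B3LYP-D3(BJ)/def2-SVP in the gas phase was 7.7 kcal/mol too high.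

Is a bare electronic energy all that a molecule has to pay? Zero-point energy is the vibrational energy that a molecule keeps even at absolute zero. With that term the step has a barrier in electronic energy with zero-point energy above the reactant at its lowest located minimum at ωB97M-V/def2-TZVP//B3LYP-D3(BJ)/def2-SVP in the gas phase that comes to 16.7 kcal/mol. What does the correction do at the level of the geometries? Going from electronic energy to electronic energy with zero-point energy at B3LYP-D3(BJ)/def2-SVP in the gas phase lowers the barrier, counted from the reactant at its lowest located minimum, by 1.6 kcal/mol.

Next comes enthalpy, with a barrier in enthalpy above the reactant at its lowest located minimum at ωB97M-V/def2-TZVP//B3LYP-D3(BJ)/def2-SVP in the gas phase that comes to 16.8 kcal/mol. The free energy brings a barrier in free energy (harmonic, 1 atm) above the reactant at its lowest located minimum at ωB97M-V/def2-TZVP//B3LYP-D3(BJ)/def2-SVP in the gas phase that comes to 16.7 kcal/mol. Does the handling of the low modes matter? Treated after Grimme, they give a barrier in free energy (low modes after Grimme, 1 atm) above the reactant at its lowest located minimum at ωB97M-V/def2-TZVP//B3LYP-D3(BJ)/def2-SVP in the gas phase that comes to 16.6 kcal/mol. And the standard state? The harmonic count there has a barrier in free energy (harmonic, 1 M) above the reactant at its lowest located minimum at ωB97M-V/def2-TZVP//B3LYP-D3(BJ)/def2-SVP in the gas phase that comes to 16.7 kcal/mol. The count after Grimme there has a barrier in free energy (low modes after Grimme, 1 M) above the reactant at its lowest located minimum at ωB97M-V/def2-TZVP//B3LYP-D3(BJ)/def2-SVP in the gas phase that comes to 16.6 kcal/mol.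

From where else could the climb be counted? The path has an end of its own, and from there the step shows a barrier in electronic energy above the minimum at the reactant end of the path at ωB97M-V/def2-TZVP//B3LYP-D3(BJ)/def2-SVP in the gas phase that comes to 18.3 kcal/mol.

Where does the step lead? The path ends with a reaction energy of -43.6 kcal/mol in electronic energy between the minima at the two ends of the path at ωB97M-V/def2-TZVP//B3LYP-D3(BJ)/def2-SVP in the gas phase. The level of the geometries has a reaction energy of -48.9 kcal/mol in electronic energy between the minima at the two ends of the path at B3LYP-D3(BJ)/def2-SVP in the gas phase. The products, once apart, show a reaction energy of -39.8 kcal/mol in electronic energy between the separate, relaxed molecules of the two sides at ωB97M-V/def2-TZVP//B3LYP-D3(BJ)/def2-SVP in the gas phase. The blind forecast of -47.0 kcal/mol for the reaction energy in electronic energy between the separate, relaxed molecules of the two sides at ωB97M-V/def2-TZVP//B3LYP-D3(BJ)/def2-SVP in the gas phase was 7.2 kcal/mol too low.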